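Look at the structures as drawn and read off what sits on the reacting atoms. In `[CH2:2]=[S+:7][O-:3]` you have a bare methylene end, C2, joined to S7, and S7 carries O3. In `C/[CH:4]=[CH:5]\c1cccc(C#N)c1` the double bond joins C4 and C5: C4 carries a methyl group, and C5 carries a benzene ring with a cyano group at the meta position. The methyl group and the ring stand cis on that double bond.

What must happen? C2 and O3 are the ends of a three-atom unit, and they add across C4 and C5, so a ring of five atoms closes. Where is the fork? One way, C2-C5 forms and O3-C4 forms, and the methyl-bearing carbon ends up at oxygen, in `C[C@H:4]1[O:3][S:7][CH2:2][C@H:5]1c1cccc(C#N)c1` or `C[C@@H:4]1[O:3][S:7][CH2:2][C@@H:5]1c1cccc(C#N)c1`. The other way, C2-C4 forms and O3-C5 forms, and the methyl-bearing carbon ends up at carbon, in `C[C@H]1CSO[C@H]1c1cccc(C#N)c1`. Each way comes in an exo and an endo form, which gives you four paths. The products drawn with the methyl-bearing carbon at oxygen are mirror images, and each path gives both enantiomers of its product.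

What would you guess from the structures? The forecaster reasoned that the carbon end of the dipole would be its nucleophilic end. The forecaster thought that C4 would be the most electrophilic and least encumbered alkene position. The small oxygen end should bond to the benzylic C5, where partial positive charge would spread into the ring. The forecaster expected that both paths with the methyl-bearing carbon at oxygen would lie higher. The forecaster judged that exo would lie below endo in each pair, since methyl and aryl would stay clear of the sulfur-oxygen unit. The forecaster expected that the barriers would rise in this sequence: exo at carbon, endo at carbon, exo at oxygen, endo at oxygen.

What follows is electronic energy at ωB97M-V/def2-TZVP on geometries from B3LYP-D3(BJ)/def2-SVP in the gas phase wherever nothing else is named, with each barrier counted from the separated molecules. On the sequence of the four, the blind forecast that the barriers would rise in the order the exo methyl-bearing carbon at carbon path, the endo methyl-bearing carbon at carbon path, the exo methyl-bearing carbon at oxygen path and the endo methyl-bearing carbon at oxygen path does not hold: in rising order of the barrier in electronic energy above the separated molecules at ωB97M-V/def2-TZVP//B3LYP-D3(BJ)/def2-SVP in the gas phase: the endo methyl-bearing carbon at carbon path, 19.7 kcal/mol, and the endo methyl-bearing carbon at oxygen path, 19.7 kcal/mol, and the exo methyl-bearing carbon at oxygen path, 20.3 kcal/mol, about the same; the exo methyl-bearing carbon at carbon path, 21.5 kcal/mol.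

Now go to the transition states. Each holds a ring of five reacting atoms. The bond orders are of Wiberg's kind, in the IAO basis, at B3LYP-D3(BJ)/def2-SVP. How far have the new bonds come? The transition state is early in all four paths. On the oxygen side you begin with C2-C5 at 2.23 Å and O3-C4 at 2.14 Å at the transition state of the exo methyl-bearing carbon at oxygen path. On average the two forming bonds stand at 36% of their change in bond order. Its partner shows C2-C5 at 2.23 Å and O3-C4 at 2.19 Å at the transition state of the endo methyl-bearing carbon at oxygen path. On average the two forming bonds stand at 35% of their change in bond order. On the carbon side, the optimised structure has C2-C4 at 2.13 Å and O3-C5 at 2.39 Å at the transition state of the exo methyl-bearing carbon at carbon path. On average the two forming bonds stand at 33% of their change in bond order. The remaining structure has C2-C4 at 2.12 Å and O3-C5 at 2.44 Å at the transition state of the endo methyl-bearing carbon at carbon path. On average the two forming bonds stand at 32% of their change in bond order.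

Now the barriers, beginning with the two endo paths. The barrier in electronic energy above the separated molecules at ωB97M-V/def2-TZVP//B3LYP-D3(BJ)/def2-SVP in the gas phase of the endo methyl-bearing carbon at oxygen path and that of the endo methyl-bearing carbon at carbon path lie 0.0 kcal/mol apart, which counts as about the same, and the endo methyl-bearing carbon at oxygen path and the endo methyl-bearing carbon at carbon path lie too close to name a winner. Within the oxygen pair, the barrier in electronic energy above the separated molecules at ωB97M-V/def2-TZVP//B3LYP-D3(BJ)/def2-SVP in the gas phase of the endo methyl-bearing carbon at oxygen path and that of the exo methyl-bearing carbon at oxygen path lie 0.6 kcal/mol apart, which counts as about the same. Then set the remaining carbon path beside them: the barrier in electronic energy above the separated molecules at ωB97M-V/def2-TZVP//B3LYP-D3(BJ)/def2-SVP in the gas phase of the exo methyl-bearing carbon at carbon path lies 1.8 kcal/mol above that of the endo methyl-bearing carbon at oxygen path. Over the four paths you have a range of 1.8 kcal/mol between the lowest and the highest value of the barrier in electronic energy above the separated molecules at ωB97M-V/def2-TZVP//B3LYP-D3(BJ)/def2-SVP in the gas phase in the series.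

What sets the transition states apart? Does each path make its two bonds evenly? At the transition state of the exo methyl-bearing carbon at oxygen path, C2-C5 and O3-C4 are about equally far along, and at the transition state of the endo methyl-bearing carbon at oxygen path, C2-C5 and O3-C4 are about equally far along. For the carbon side, at the transition state of the exo methyl-bearing carbon at carbon path, C2-C4 is further along than O3-C5, and at the transition state of the endo methyl-bearing carbon at carbon path, C2-C4 is further along than O3-C5. Across the four transition states, in rising order of the synchronicity at the transition state: the endo methyl-bearing carbon at carbon path, 0.65; the exo methyl-bearing carbon at carbon path, 0.73; the endo methyl-bearing carbon at oxygen path, 0.94, and the exo methyl-bearing carbon at oxygen path, 0.96, about the same.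

Finally, for the products, in rising order of the reaction energy in electronic energy between the separate, relaxed molecules of the two sides at ωB97M-V/def2-TZVP//B3LYP-D3(BJ)/def2-SVP in the gas phase: the endo methyl-bearing carbon at oxygen path, -38.2 kcal/mol, and the exo methyl-bearing carbon at oxygen path, -38.2 kcal/mol, about the same; the endo methyl-bearing carbon at carbon path, -36.4 kcal/mol, and the exo methyl-bearing carbon at carbon path, -36.4 kcal/mol, about the same.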